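`N#CC#[C:4][C:6](=[O:9])[NH2:1]`

A: Start with the bonds. O9-C4 forms and C6-C4 breaks. That is the whole of what the drawn structures ask for: in `N#CC#[C:4][C:6](=[O:9])[NH2:1]` the alkynyl carbon C4 sits on the carbonyl carbon C6, and in `N#CC#[C:4][O+:9]=[C-:6][NH2:1]` it sits on O9.

B: So C4 moves from C6 to its neighbour O9. What is left on C6?

A: O9 and N1. As drawn, C6 carries a formal negative charge and O9 a formal positive one. The cyano group and the triple bond next to C4 are drawn the same on both sides.

B: And at the saddle point, which atoms are tied up with each other?

A: C4, C6 and O9 form a three-membered ring there. N1 stands outside that ring, on C6.

B: Where do the geometries come from?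

A: The saddle point and the minima on both sides were optimised at B3LYP-D3(BJ)/def2-SVP. The other levels are single points on those geometries.

B: Then the open questions are plain. How high is the barrier for this shift of C4? How much does the number depend on the level that is named with it?

A: The convention comes before any energy: what follows is electronic energy at B3LYP-D3(BJ)/def2-SVP in the gas phase wherever nothing else is named, with each barrier counted from the minimum at the reactant end of the path.

B: Take the shifts level by level, then.

A: Beginning from the geometry's own level, set against B3LYP-D3(BJ)/def2-SVP, M06-2X/def2-TZVP//B3LYP-D3(BJ)/def2-SVP moves the barrier, counted from the minimum at the reactant end of the path, by 0.5 kcal/mol, which counts as about the same, both in electronic energy in the gas phase.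

B: And the remaining level?

A: There, set against B3LYP-D3(BJ)/def2-SVP, ωB97M-V/def2-TZVP//B3LYP-D3(BJ)/def2-SVP raises the barrier, counted from the minimum at the reactant end of the path, by 2.1 kcal/mol, both in electronic energy in the gas phase.

B: Now the barriers themselves, in the same order of levels.

A: For this one saddle point, the barrier in electronic energy above the minimum at the reactant end of the path in the gas phase, always with the saddle point and the minima on both sides as optimised at B3LYP-D3(BJ)/def2-SVP, comes to 84.4 kcal/mol at B3LYP-D3(BJ)/def2-SVP, 83.9 kcal/mol at M06-2X/def2-TZVP and 86.5 kcal/mol at ωB97M-V/def2-TZVP.

B: What about the product end of the path?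

A: The calculation finds a reaction energy of 56.6 kcal/mol in electronic energy between the minima at the two ends of the path at B3LYP-D3(BJ)/def2-SVP in the gas phase. Next to it stands a reaction energy of 52.8 kcal/mol in electronic energy between the minima at the two ends of the path at M06-2X/def2-TZVP//B3LYP-D3(BJ)/def2-SVP in the gas phase. The third value is a reaction energy of 54.3 kcal/mol in electronic energy between the minima at the two ends of the path at ωB97M-V/def2-TZVP//B3LYP-D3(BJ)/def2-SVP in the gas phase.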